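Start with what sits on the reacting atoms in `c1c[cH:5][n:3][n:8][cH:1]1` and `Cl[C:2]#[CH:9]`. You have a six-membered ring with two neighbouring nitrogens, N3 and N8. C1 stands next to N8 and C5 next to N3, and each of these two carbons carries a hydrogen. The alkyne has two different ends: chlorine sits on C2, a hydrogen on C9. Now put the two sides of the step next to each other: `c1c[cH:5][n:3][n:8][cH:1]1.Cl[C:2]#[CH:9]>>Cl[c:2]1[cH:5]cc[cH:1][cH:9]1.[N:8]#[N:3]`. What has to change? Two bonds form, C1-C9 and C5-C2. Two bonds break, C1-N8 and N3-C5. On the right you find a six-membered carbon ring with chlorine on C2, and the two nitrogens have left as a molecule of their own.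

The step drawn here, read from left to right, is a Diels-Alder reaction of a triazine or pyridazine with an alkyne in which dinitrogen leaves in the same kinetic step. From the saddle point the path followed at this level leads down to the aromatic ring and dinitrogen and passes the bicyclic adduct's geometry without stopping at a minimum.

Where do the structures come from? The saddle point and the minima on both sides were optimised at B3LYP-D3(BJ)/def2-SVP, and every other level you meet here is a single point on those structures. So how high is this barrier, and how much does the number differ from level to level? One convention before you see any energy: unless the sentence names something else, read every energy as electronic energy at B3LYP-D3(BJ)/def2-SVP in the gas phase and every barrier as measured from the separated molecules. The geometry's own level gives a barrier of 27.2 kcal/mol at B3LYP-D3(BJ)/def2-SVP in the gas phase, in electronic energy, above the separated molecules. For the whole step, the calculation has a -106.8 kcal/mol reaction energy at B3LYP-D3(BJ)/def2-SVP in the gas phase, in electronic energy, between the separate, relaxed molecules of the two sides.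

Stay with the same functional and change the basis set: what do you get? The saddle point now lies at a barrier of 25.8 kcal/mol at B3LYP-D3(BJ)/6-31G(d)//B3LYP-D3(BJ)/def2-SVP in the gas phase, in electronic energy, above the separated molecules. The whole step comes out as a -108.0 kcal/mol reaction energy at B3LYP-D3(BJ)/6-31G(d)//B3LYP-D3(BJ)/def2-SVP in the gas phase, in electronic energy, between the separate, relaxed molecules of the two sides. Set against B3LYP-D3(BJ)/def2-SVP, B3LYP-D3(BJ)/6-31G(d)//B3LYP-D3(BJ)/def2-SVP lowers the barrier, counted from the separated molecules, by 1.4 kcal/mol; both barriers are in electronic energy in the gas phase.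

Now return to the original basis set and change the functional. What does ωB97X-D/def2-SVP say? You get a barrier of 31.1 kcal/mol at ωB97X-D/def2-SVP//B3LYP-D3(BJ)/def2-SVP in the gas phase, in electronic energy, above the separated molecules. Beside it stands a -108.7 kcal/mol reaction energy at ωB97X-D/def2-SVP//B3LYP-D3(BJ)/def2-SVP in the gas phase, in electronic energy, between the separate, relaxed molecules of the two sides. Set against B3LYP-D3(BJ)/def2-SVP, ωB97X-D/def2-SVP//B3LYP-D3(BJ)/def2-SVP raises the barrier, counted from the separated molecules, by 3.9 kcal/mol; both barriers are in electronic energy in the gas phase.

Keep that functional and move to ωB97X-D/def2-TZVP. Here you have a barrier of 33.6 kcal/mol at ωB97X-D/def2-TZVP//B3LYP-D3(BJ)/def2-SVP in the gas phase, in electronic energy, above the separated molecules. The step as a whole has a -108.1 kcal/mol reaction energy at ωB97X-D/def2-TZVP//B3LYP-D3(BJ)/def2-SVP in the gas phase, in electronic energy, between the separate, relaxed molecules of the two sides. Set against B3LYP-D3(BJ)/def2-SVP, ωB97X-D/def2-TZVP//B3LYP-D3(BJ)/def2-SVP raises the barrier, counted from the separated molecules, by 6.4 kcal/mol; both barriers are in electronic energy in the gas phase.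

One more functional remains, on that same basis set. What does it give? You read a barrier of 30.4 kcal/mol at ωB97M-V/def2-TZVP//B3LYP-D3(BJ)/def2-SVP in the gas phase, in electronic energy, above the separated molecules. With it comes a -109.5 kcal/mol reaction energy at ωB97M-V/def2-TZVP//B3LYP-D3(BJ)/def2-SVP in the gas phase, in electronic energy, between the separate, relaxed molecules of the two sides. Set against B3LYP-D3(BJ)/def2-SVP, ωB97M-V/def2-TZVP//B3LYP-D3(BJ)/def2-SVP raises the barrier, counted from the separated molecules, by 3.2 kcal/mol; both barriers are in electronic energy in the gas phase.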